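`c1ccc([C:7]#[N+:3][S-:6])cc1.FC(F)(F)C[C:8]#[CH:4]>>FC(F)(F)C[c:8]1[c:7](-c2ccccc2)[n:3][s:6][cH:4]1`

`c1ccc([C:7]#[N+:3][S-:6])cc1.CCOC[C:8]#[CH:4]>>CCOC[c:8]1[c:7](-c2ccccc2)[n:3][s:6][cH:4]1`

Each of the two reactions drawn here, read from left to right, is a 1,3-dipolar cycloaddition of a nitrile sulfide to an alkyne.

Same in both: the nitrile sulfide is benzonitrile sulfide, with a phenyl ring on C7, C7 triple-bonded to N3, and N3 bonded to S6. Formal plus on N3, formal minus on S6. The partner in each case is a terminal alkyne: C4 carries the hydrogen, C8 carries a methylene carbon, and C8-C4 is the triple bond.

Two bonds form, C7-C8 and S6-C4, in the trifluoromethyl member and the ethoxy member alike. Nothing breaks as drawn: C7-N3 and C8-C4 are triple on the left and stay as ring bonds on the right.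

The one change sits on that methylene carbon. In the trifluoromethyl member it bears a trifluoromethyl group, a carbon with three fluorines; in the ethoxy member it bears an ethoxy group, attached through oxygen. Either way the group stands one atom away from C8, an atom of a new bond. It is on no reacting atom, and the methylene lies between.

Each product is an isothiazole, a five-membered ring holding one sulfur, one nitrogen and three carbons. Going round it: S6, N3, C7, C8, C4. The phenyl ring stays on C7, C4 keeps its hydrogen, and C8 holds the methylene with its group: a trifluoroethyl side chain in the trifluoromethyl member, an ethoxymethyl side chain in the ethoxy member.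

The barriers are given in electronic energy, in the gas phase; no lower barrier is named where the two lie within 1.0 kcal/mol; for either member a barrier is the height above the separated molecules; one set of geometries, from B3LYP-D3(BJ)/def2-SVP, serves both levels. At B3LYP/def2-SVP the calculation gives 16.0 kcal/mol for the trifluoromethyl member and 18.4 kcal/mol for the ethoxy member: the two lie 2.4 kcal/mol apart, and the trifluoromethyl member has the lower barrier. For the trifluoromethyl member the barrier at B3LYP-D3(BJ)/def2-SVP is 7.5 kcal/mol, for the ethoxy member it is 7.4 kcal/mol, a gap of 0.1 kcal/mol: too close to call. From B3LYP/def2-SVP to B3LYP-D3(BJ)/def2-SVP the trifluoromethyl member's barrier moves by -8.5 kcal/mol and the ethoxy member's by -11.0 kcal/mol; the gap between the two, counted as the ethoxy member's barrier less the trifluoromethyl member's, changes from +2.4 kcal/mol to -0.1 kcal/mol, by 2.5 kcal/mol. Over 383 counted pairs, made of 291 reactions of this class, a single barrier moves by a median of 7.9 kcal/mol, the gap of a pair by a median of 0.3 kcal/mol, signs left aside; eight of ten gaps stay within 1.2 kcal/mol; of the 148 pairs with a called gap at B3LYP/def2-SVP the order is the same at B3LYP-D3(BJ)/def2-SVP for 94, the other way round for 15 and too close to call for 39; this pair is among those counted. Should a further pair of this class come up, carry the gap over from B3LYP/def2-SVP to B3LYP-D3(BJ)/def2-SVP unchanged and allow 1.2 kcal/mol, which covers eight cases of ten; against a gap's 0.3 kcal/mol, a barrier's own median move is 7.9 kcal/mol: twice as much or more; the 1.2 kcal/mol comes from the spread of the gaps' moves and says nothing of the error of either level. Worked on this pair: a move of 2.5 kcal/mol, beyond the allowance of 1.2 kcal/mol; the trifluoromethyl member has the lower barrier at B3LYP/def2-SVP; at B3LYP-D3(BJ)/def2-SVP the two are too close to call.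

How often such an estimate holds was counted on some computed cases of the class; for further cases it may hold less often.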